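The step under discussion runs as follows: `[Rh+2:2]<-1<-2<-3<-4([O:5]C(C(C)(C)C)=[O:6])(<-[n:4]5c6N(S(N=C(c6ncc5-c5cccc[cH:1]5)N)(=O)=O)CC(=O)OCC)<-[cH]5[cH]4[cH-]1[cH]2[cH]53>>[Rh+2:2]<-1<-2<-3<-45(<-[O:5]=C(C(C)(C)C)[OH:6])(<-[n:4]6c7c(ncc6-c6[c:1]5cccc6)C(=NS(N7CC(OCC)=O)(=O)=O)N)<-[cH]5[cH]1[cH]4[cH]2[cH-]53`

The walk begins at the ethyl ester, whose carbonyl carbon leads through a methylene carbon to a ring nitrogen. That nitrogen belongs to a ring holding a sulfonyl group and a carbon with an amino group, and this ring is fused to a pyrazine ring. N4 of the pyrazine ring reaches the metal. The carbon beside N4 carries a phenyl ring, whose ortho carbon C1 bears H1. The neural network potential OrbMol v2 gave energies and coordinates. Reading the metal end of the drawing needs one convention. Arrows mark atoms through which ligands lend electrons to the metal, and neighbouring carbons with arrows are held side-on as one unit. At the start Rh2 carries cyclopentadienyl and pivalate, and N4 joins them on the metal. The pivalate holds Rh2 through O5, with O6 as its carbonyl oxygen, and a tert-butyl group sits on its central carbon.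

As drawn, Rh2-C1 and H1-O6 form, and C1-H1 breaks. In kind, the step is a metalation of an aromatic carbon by rhodium, with the proton passed to a bound carboxylate. In the final drawing, Rh2, N4, the pyrazine carbon, the phenyl ipso carbon and C1 make up a new ring, and pivalic acid stays on the metal through O5, with the former H1 on O6.

The drawing leaves several matters open. How far does C1 stand from the metal at the outset? At the start C1 is within reach of Rh2, a contact that is not drawn. Does the count begin with the pivalate already held by O5 alone? Opening the carboxylate chelate comes before this step and is not in the barrier. What charge does the whole assembly carry, and does anything balance it? The complex is a cation with one charge, treated without a counterion.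

The distances follow the atoms in motion. At the top of the barrier Rh2-C1 stands at 2.23 Å; it is 2.57 Å in the starting form and 2.02 Å in the final form. C1-H1 is 1.08 Å in the starting form and 1.25 Å at the top of the barrier. H1-O6 moves from 1.44 Å at the top of the barrier to 0.98 Å in the final form. Along the path of the proton, the angle C1-H1-O6 measures 161° at the top of the barrier. On the metal, Rh2-O5 is 2.01 Å in the starting form, 2.05 Å at the top of the barrier and 2.12 Å in the final form. Rh2-N4 comes to 2.15 Å at the top of the barrier, against 2.15 Å in the starting form and 2.14 Å in the final form. The angle N4-Rh2-C1 is 78° at the top of the barrier and 79° in the final form. At the top of the barrier the angle O5-Rh2-C1 comes to 100°.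

OrbMol v2 was fitted to ωB97M-V/def2-TZVPD; a small network taught at this level on like steps corrected the electronic energies. Zero-point energy is missing from the electronic energies, and a hydrogen moves in this step. Barriers count from the starting minimum, as gas-phase electronic energy. The step crosses a 7.1 kcal/mol barrier. The barrier rests on one initial conformer. The second minimum sits 16.7 kcal/mol below the first, leaving a return barrier of 23.8 kcal/mol.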